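`FC(F)(F)[C:7]#[C:6]C(F)(F)F.C[BH:9]C`

Look first at what sits around the reacting atoms. C6 and C7 are the two carbons of a triple bond, and each carries a trifluoromethyl group. B9 carries two methyl groups and the hydrogen H9. The reaction as drawn is `FC(F)(F)[C:7]#[C:6]C(F)(F)F.C[BH:9]C>>C[B:9](C)/[C:7](C(F)(F)F)=[CH:6]/C(F)(F)F`. The C7-B9 and C6-H9 bonds form, the B9-H9 bond breaks, and the triple bond between C7 and C6 ends up as a double bond.

The step drawn here, read from left to right, is a hydroboration of an alkyne by a free monomeric borane, boron and hydrogen adding to one side over four centres.

The forecaster reasoned that the trifluoromethyl groups would make the alkyne a poor donor toward the empty boron orbital. It thought the same groups would help the delivery of H9 to C6. The forecaster expected the two methyl groups to reduce the Lewis acidity of boron relative to the parent borane. Weighing these, it expected a climb above that of a simple alkyne with the parent borane. On the energy of the whole step the forecaster reasoned that a weak pi bond and a boron-hydrogen bond would be traded for a strong carbon-hydrogen bond and a carbon-boron bond. It expected the trifluoromethyl groups to destabilise the alkyne somewhat more than the product alkene. The forecaster expected the product to be conjugated with the empty boron orbital.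

Energies need a common footing: unless something else is named, an energy here is an electronic energy at ωB97M-V/def2-TZVP on geometries from B3LYP-D3(BJ)/def2-SVP in the gas phase, and a barrier is counted from the separated molecules. This step has a barrier in electronic energy above the separated molecules at ωB97M-V/def2-TZVP//B3LYP-D3(BJ)/def2-SVP in the gas phase that comes to 4.1 kcal/mol. The blind forecast of 12.0 kcal/mol for the barrier in electronic energy above the separated molecules at ωB97M-V/def2-TZVP//B3LYP-D3(BJ)/def2-SVP in the gas phase lies 7.9 kcal/mol over the calculated value.

Zero-point energy brings a barrier in electronic energy with zero-point energy above the separated molecules at ωB97M-V/def2-TZVP//B3LYP-D3(BJ)/def2-SVP in the gas phase that comes to 5.9 kcal/mol. The enthalpy of activation is the heat taken up on going from the separated molecules to the saddle point at constant pressure. For this saddle point the calculation shows a barrier in enthalpy above the separated molecules at ωB97M-V/def2-TZVP//B3LYP-D3(BJ)/def2-SVP in the gas phase that comes to 5.2 kcal/mol.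

Free energy gives a barrier in free energy (harmonic, 1 atm) above the separated molecules at ωB97M-V/def2-TZVP//B3LYP-D3(BJ)/def2-SVP in the gas phase that comes to 17.0 kcal/mol. Treating the low modes after Grimme yields a barrier in free energy (low modes after Grimme, 1 atm) above the separated molecules at ωB97M-V/def2-TZVP//B3LYP-D3(BJ)/def2-SVP in the gas phase that comes to 17.7 kcal/mol. A change of standard state brings a barrier in free energy (harmonic, 1 M) above the separated molecules at ωB97M-V/def2-TZVP//B3LYP-D3(BJ)/def2-SVP in the gas phase that comes to 15.1 kcal/mol. The same standard state with the Grimme treatment yields a barrier in free energy (low modes after Grimme, 1 M) above the separated molecules at ωB97M-V/def2-TZVP//B3LYP-D3(BJ)/def2-SVP in the gas phase that comes to 15.8 kcal/mol.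

The step ends with a reaction energy of -61.2 kcal/mol in electronic energy between the separate, relaxed molecules of the two sides at ωB97M-V/def2-TZVP//B3LYP-D3(BJ)/def2-SVP in the gas phase. The blind forecast of -36.0 kcal/mol for the reaction energy in electronic energy between the separate, relaxed molecules of the two sides at ωB97M-V/def2-TZVP//B3LYP-D3(BJ)/def2-SVP in the gas phase lies 25.2 kcal/mol over the calculated value. The path itself has a reaction energy of -57.6 kcal/mol in electronic energy between the minima at the two ends of the path at ωB97M-V/def2-TZVP//B3LYP-D3(BJ)/def2-SVP in the gas phase. The same path also has a reaction energy of -57.8 kcal/mol in electronic energy between the minima at the two ends of the path at B3LYP-D3(BJ)/def2-SVP in the gas phase.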